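Student: How high is the barrier when a carbon-hydrogen bond of methanol adds across this conjugated imine, and what does the saddle point look like?

The forecaster pictured a cyclic group transfer on seeing the structures. Before following that thought, let us name the players: partner A is `[CH3:4]O`, which bears C4 and H4, and partner B is `[H]/[N:3]=[CH:8]/[C:6](C)=[CH:2]/N`, which bears C2, N3, C6 and C8. The whole step is `[H]/[N:3]=[CH:8]/[C:6](C)=[CH:2]/N.O[CH3:4]>>C/[C:6]([CH:2](N)[CH2:4]O)=[CH:8]/[NH2:3]`. Reading the drawing, C4-H4 breaks, N3-H4 forms and C4-C2 forms. The reacting atoms H4, C4, C2, C6, C8 and N3 close a ring of six atoms at the transition state.

Now the reasoning from the structures alone. The forecaster judged the alcohol to be a poor source of hydrogen. It reasoned that the oxygen lone pairs should weaken the neighbouring bond to hydrogen somewhat, but that this bond would still be only a mildly activated single bond. It thought that the alcohol carbon would have no double bond of its own to push electrons into the new link to carbon. The forecaster judged the imine nitrogen basic enough to take the hydrogen. It reasoned that the amino group should make the attacked carbon rich in electrons, which it thought would work against bond making there, but that premise is probably mistaken, since the amino group enriches the far alkene carbon C6 rather than C2. The forecaster concluded that the barrier should lie above that of an ordinary transfer of this type. For the geometry, the forecaster expected the breaking bond to hydrogen to be stretched but still intact. It expected the new link between the carbons to be still long, since it thought that this link would trail the motion of the hydrogen. The forecaster reasoned that the exchange of bonds should release some energy, so it expected a saddle point roughly midway along the path.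

Let us go through the calculation, geometry to begin with. The optimised saddle point has a C4-C2 distance of 2.53 Å at the transition state, against a C4-C2 distance of 1.54 Å at the product end of the path. On this distance, the blind forecast of 2.20 Å for C4-C2 at the transition state was 0.33 Å too short. The bond to hydrogen on the alcohol carbon comes next: the path starts with a C4-H4 distance of 1.11 Å at the reactant end of the path and passes through a C4-H4 distance of 1.62 Å at the transition state. The forecast of 1.40 Å for C4-H4 was 0.22 Å too short. The hydrogen meanwhile stands close to its new home, with an N3-H4 distance of 1.15 Å.

For the energy we need a convention: unless something else is named, an energy here is an electronic energy at M06-2X/def2-TZVP on geometries from B3LYP-D3(BJ)/def2-SVP in the gas phase, and a barrier is counted from the complex of the two partners. The climb comes out as a 44.9 kcal/mol barrier in electronic energy above the complex of the two partners at M06-2X/def2-TZVP//B3LYP-D3(BJ)/def2-SVP in the gas phase. For your question about the height, the blind forecast of 42.0 kcal/mol for the barrier in electronic energy above the complex of the two partners at M06-2X/def2-TZVP//B3LYP-D3(BJ)/def2-SVP in the gas phase was 2.9 kcal/mol too low.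

What remains is where on the path the saddle point sits. A word on terms: by bond order is meant the Wiberg bond order in the IAO basis, by charge the IAO charge, at B3LYP-D3(BJ)/def2-SVP. Bond by bond, C4-H4 has made 71% of its change in bond order at the transition state, N3-H4 has made 69% of its change in bond order, and C4-C2 has made 28% of its change in bond order. In the calculation the three forming and breaking bonds have made 56% of their change in bond order on average. Regarding the position, the blind forecast that the transition state would be central holds: this is a central transition state.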